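I start at the reactant end, with every bond still as drawn. The reaction is `C[C-:5]([CH:2]=[CH2:4])[N+:6]#[C:1]c1ccc(Br)cc1>>C[C:5]1=[CH:2][CH2:4][C:1](c2ccc(Br)cc2)=[N:6]1`. I read the left side atom by atom. C5 carries the formal negative charge. It also holds a methyl group, N6 and a vinyl group made of C2 and C4. N6 carries the formal positive charge and a triple bond to C1. C1 bears the bromophenyl group. So the chain runs C4, C2, C5, N6, C1, and both of its ends are open.

Now the right side. C1 and C4 are joined there. C1-C4 forms, and it is the one new bond I have to draw. The product holds a five-membered ring with one nitrogen in it. C2-C4 drops to a single bond. C5-C2 rises to a double bond. The triple bond at N6 is a double bond on the right. Neither C5 nor N6 carries a formal charge there. C4 has two hydrogens on both sides and C2 has one on both sides, so no hydrogen moves. The methyl group stays on C5 and the bromophenyl group stays on C1. That is what the drawing tells me, and I take it as settled.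

As drawn, from left to right, this step is a 1,5-electrocyclisation of a C-vinyl nitrile ylide.

Now I need numbers, and I fix their terms. For the energies, unless the sentence names something else, read every energy as electronic energy at B3LYP-D3(BJ)/def2-SVP in the gas phase and every barrier as measured from the minimum at the reactant end of the path. For the bonds, by bond order is meant the Wiberg bond order in the IAO basis, by charge the IAO charge.

The atoms I watch are C1 and C4. 26% into the stretch of the path in which the bonds change, the electronic energy at B3LYP-D3(BJ)/def2-SVP in the gas phase stands at 9.9 kcal/mol above the minimum at the reactant end of the path; C1-C4 is 2.53 Å long (bond order 0.25).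

Where does the transition state lie? The transition state is reached at 32% of the stretch of the path in which the bonds change.

How high is the barrier of this step? The calculation gives a barrier of 10.2 kcal/mol at B3LYP-D3(BJ)/def2-SVP in the gas phase, in electronic energy, above the minimum at the reactant end of the path. Beside it stands a barrier of 8.3 kcal/mol at ωB97M-V/def2-TZVP//B3LYP-D3(BJ)/def2-SVP in the gas phase, in electronic energy, above the minimum at the reactant end of the path.

How far along is C1-C4 at the transition state? Early or late is judged here by the bond order: the forming bond has come 24% of its way at the transition state (early under 40%, late over 60%), which makes it early; the place on the way, in per cent of the stretch, is a second measure. Along the path the bonds change in one stage.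

At what point of the path is C1-C4 midway through its change? C1-C4 reaches half of its change at 51% of the stretch of the path in which the bonds change.

Now I go back to C1 and C4. 73% into the stretch of the path in which the bonds change, the electronic energy at B3LYP-D3(BJ)/def2-SVP in the gas phase stands at 8.1 kcal/mol below the minimum at the reactant end of the path; C1-C4 is 1.96 Å long (bond order 0.79). At 73% of that stretch the path is not yet at its end: the energy there lies 37.4 kcal/mol above the minimum at the product end of the path. The step carries a reaction energy of -45.5 kcal/mol at B3LYP-D3(BJ)/def2-SVP in the gas phase, in electronic energy, between the minima at the two ends of the path. B3LYP-D3(BJ)/def2-SVP puts this step's reaction energy too high: on the same geometries ωB97M-V/def2-TZVP gives -53.4 kcal/mol.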